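`[H]/[N:5]=[C:2](\C)[CH:6](C)[NH:9][CH3:1]`

We begin with the bookkeeping of the opening step: in step 1 N5-H1 forms and H1-C1 and C6-N9 break. What that leaves behind is two molecules where there was one, and we want to see on the board how that comes about.

The starting molecule is `[H]/N=C(\C)C(C)NC`, and with labels on the atoms that take part it looks like `[H]/[N:5]=[C:2](\C)[CH:6]([NH:9][CH3:1])[CH3:11]`. N5 is the imine nitrogen, doubly bonded to C2. C2 carries a methyl group and C6. C6 carries a methyl carbon of its own, C11, and the amine nitrogen N9. N9 carries the methyl carbon C1, and H1 is one of the hydrogens on C1. Let us count around: N5, C2, C6, N9, C1, H1. That makes six atoms, and the reacting atoms form a ring of six at the saddle point.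

Now the product side. Where C6-N9 breaks, the molecule is divided into two fragments. In one fragment N9 and C1 stay bonded, and C1 has two hydrogens where it had three. C1-N9 rises to a double bond. That fragment is `[CH2:1]=[NH:9]`. In the other fragment the former H1 is on N5, which has become an amino group. C2-N5 drops to a single bond, and C2-C6 rises to a double bond. That fragment is `C/C=C(/C)N`, an enamine, and with labels it is `C/[C:2]([NH2:5])=[CH:6]/[CH3:11]`.

How far has each of these bonds come at the saddle point? Before any such number we fix what it means: the charges are IAO charges and the bond orders are of Wiberg's kind, in the IAO basis, at B3LYP-D3(BJ)/def2-SVP on the data set's geometries. The optimised geometry has lengths of 1.12 Å for N5-H1 and 1.70 Å for H1-C1 and 1.74 Å for C6-N9 at the saddle point of step 1. For H1 and its two partners we find a bond order of 0.69 for N5-H1 against a bond order of 0.23 for H1-C1. The link between the two fragments shows a bond order of 0.66 for C6-N9. And the three bonds that are drawn with a different order on the two sides? They come out as a bond order of 1.37 for C1-N9, a bond order of 1.22 for C2-C6 and a bond order of 1.31 for C2-N5.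

Next we lay the second entry beside this one, and a word on the labels is due.

Which of several like atoms carries a label into the next step is our convention, no finding; otherwise an atom keeps its label throughout.

The two molecules on the board, `[CH2:1]=[NH:9]` and `[CH3:11]/[CH:6]=[C:2](/C)[NH2:5]`, are the reactant side of the second step. In step 2 C2-C1 and H11-N9 form and C11-H11 breaks. In the enamine, C11 is the methyl carbon on C6, and H11 is one of its hydrogens. Let us count around here too: C1, N9, H11, C11, C6, C2. Six atoms, and the reacting atoms form a ring of six at this saddle point as well.

What does the product side look like? C2-C1 forms, a carbon-carbon bond that ties the two molecules into one. In the product the former H11 is on N9, which has become a primary amino group, and C11 has two hydrogens where it had three. C1-N9 drops to a single bond, C2-C6 drops to a single bond, and C11-C6 rises to a double bond. The product is `C=CC(C)(N)CN`, with labels `C[C:2]([NH2:5])([CH2:1][NH2:9])[CH:6]=[CH2:11]`. In it C2 is a carbon with four substituents: a methyl group, the amino group of N5, the aminomethyl arm of C1 and N9, and the vinyl group of C6 and C11.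

How far is each bond at this saddle point? The geometry has lengths of 2.41 Å for C2-C1 and 1.20 Å for H11-N9 and 1.55 Å for C11-H11 at the saddle point of step 2. For the new carbon-carbon bond the calculation finds a bond order of 0.28 for C2-C1. For H11 and its two partners there are a bond order of 0.58 for H11-N9 and a bond order of 0.32 for C11-H11. The three bonds whose drawn order changes show a bond order of 1.42 for C2-C6, a bond order of 1.37 for C11-C6 and a bond order of 1.45 for C1-N9.

From the first structure to the last, by the labels: N5-H1, C2-C1 and H11-N9 are there at the end and were not at the start; H1-C1, C6-N9 and C11-H11 were there at the start and are not at the end.

That is the chemistry as the drawings and the two saddle points show it. What remains is height. Which of the two saddle points stands higher? Where do the two small molecules in the middle lie, and where does this road come out?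

All energies here are electronic energies, without zero-point or thermal corrections, at B3LYP-D3/TZVP in the gas phase; a barrier counts from the side before its step, each molecule optimised on its own. The energies are the RGD1 data set's own, at B3LYP-D3/TZVP; the set tied each saddle point to its reaction by a trained classifier and reports no path followed from any of them at a DFT level; bond orders and charges are ours, at B3LYP-D3(BJ)/def2-SVP on its geometries.

The numbers do not say that a molecule would take this road: the data set holds each step as an entry of its own, and the joining is ours: one entry's product side is the next entry's reactant side, and its energies in the two entries agree within 0.05 kcal/mol. The profile in kcal/mol, heights counted from the starting molecule: step 1, a barrier of 48.2 to a saddle point at 48.2, products at 17.3; step 2, a barrier of 30.5 to a saddle point at 47.8, product at 4.8.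

One of these heights we take apart on the board, to see how it is made: the products of step 1 lie 17.3 kcal/mol above the starting molecule; step 2's barrier is 30.5 kcal/mol; so its saddle point lies 47.8 kcal/mol above the starting molecule. On the top of the profile: the highest point of this chain is the saddle point of step 1, 48.2 kcal/mol above the starting molecule. On the rise: the largest rise from a point of this chain to a later saddle point is 48.2 kcal/mol, from the starting molecule to the saddle point of step 1. On the product of the second step: this chain ends 4.8 kcal/mol above the starting molecule. And on the question of which step to single out: step 1's barrier, 48.2 kcal/mol, is the largest, but the largest rise to step 2's saddle point lies within 3.0 kcal/mol of it: no step of this chain is called the slowest.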